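Student: How high is the barrier for `C1CC[CH2:2][C:3](C2CC2)([N+:9](=[O:5])[O-:6])C1>>[O:5]=[N:9][OH:6].C1CC[CH:2]=[C:3](C2CC2)C1`, and how far does that number differ from one level of theory to another?

Tutor: Start with the bonds. H2-O6 forms, H2-C2 breaks and C3-N9 breaks, and C2-C3 rises to a double bond. Now read the left-hand structure to see where those atoms sit. C3 is a carbon of the six-membered ring and carries the nitro group and a cyclopropyl group, C2 is its neighbour in the ring and carries H2, and O6 is one of the two oxygens of the nitro group. H2 passes from the ring carbon to an oxygen of the group that leaves C3, and one molecule becomes two. The step drawn here, read from left to right, is a five-centre loss of nitrous acid from a nitroalkane.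

The saddle point and the minima on both sides were optimised at B3LYP-D3(BJ)/def2-SVP in gas phase. Every other level below is a single point on those geometries. That leaves two open questions. What does each of those other levels do to the barrier? And what does each give for the energy of the reaction itself? What follows is electronic energy at B3LYP-D3(BJ)/def2-SVP in the gas phase, with each barrier counted from the reactant at its lowest located minimum, wherever nothing else is named.

Take the shifts level by level, ahead of any barrier. The opening level carries the functional name of the geometry's own level, paired with another basis set. There, from B3LYP-D3(BJ)/def2-SVP to B3LYP-D3(BJ)/def2-TZVP//B3LYP-D3(BJ)/def2-SVP the barrier, counted from the reactant at its lowest located minimum, falls by 3.9 kcal/mol; both barriers are in electronic energy in the gas phase. Three levels then share a second functional name and differ among themselves in basis set. With the opening one of the three, from B3LYP-D3(BJ)/def2-SVP to M06-2X/6-311+G(d,p)//B3LYP-D3(BJ)/def2-SVP the barrier, counted from the reactant at its lowest located minimum, rises by 3.7 kcal/mol; both barriers are in electronic energy in the gas phase. With the second of them, from B3LYP-D3(BJ)/def2-SVP to M06-2X/6-31G(d)//B3LYP-D3(BJ)/def2-SVP the barrier, counted from the reactant at its lowest located minimum, rises by 8.6 kcal/mol; both barriers are in electronic energy in the gas phase. With the third, from B3LYP-D3(BJ)/def2-SVP to M06-2X/def2-TZVP//B3LYP-D3(BJ)/def2-SVP the barrier, counted from the reactant at its lowest located minimum, rises by 3.8 kcal/mol; both barriers are in electronic energy in the gas phase. One further level remains, with a functional name of its own, and for it from B3LYP-D3(BJ)/def2-SVP to ωB97X-D/def2-TZVP//B3LYP-D3(BJ)/def2-SVP the barrier, counted from the reactant at its lowest located minimum, rises by 1.3 kcal/mol; both barriers are in electronic energy in the gas phase.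

Now the barriers themselves, in that same order of levels, with the geometry's own level at the head of the list. The barrier in electronic energy above the reactant at its lowest located minimum in the gas phase, always with the saddle point and the minima on both sides as optimised at B3LYP-D3(BJ)/def2-SVP, comes to 42.6 kcal/mol at B3LYP-D3(BJ)/def2-SVP, 38.7 kcal/mol at B3LYP-D3(BJ)/def2-TZVP, 46.3 kcal/mol at M06-2X/6-311+G(d,p), 51.2 kcal/mol at M06-2X/6-31G(d), 46.4 kcal/mol at M06-2X/def2-TZVP and 43.9 kcal/mol at ωB97X-D/def2-TZVP.

The second question concerns the two sides of the arrow, the nitroalkane on the left and the two product molecules on the right. For these, the calculation arrives at a 27.1 kcal/mol reaction energy at B3LYP-D3(BJ)/def2-SVP in the gas phase, in electronic energy, between the separate, relaxed molecules of the two sides. Keeping the same order of levels, next comes a 19.3 kcal/mol reaction energy at B3LYP-D3(BJ)/def2-TZVP//B3LYP-D3(BJ)/def2-SVP in the gas phase, in electronic energy, between the separate, relaxed molecules of the two sides. The three levels with the shared functional name begin with a 23.9 kcal/mol reaction energy at M06-2X/6-311+G(d,p)//B3LYP-D3(BJ)/def2-SVP in the gas phase, in electronic energy, between the separate, relaxed molecules of the two sides. The second of them brings a 28.3 kcal/mol reaction energy at M06-2X/6-31G(d)//B3LYP-D3(BJ)/def2-SVP in the gas phase, in electronic energy, between the separate, relaxed molecules of the two sides. The third brings a 21.8 kcal/mol reaction energy at M06-2X/def2-TZVP//B3LYP-D3(BJ)/def2-SVP in the gas phase, in electronic energy, between the separate, relaxed molecules of the two sides. The list closes with a 22.2 kcal/mol reaction energy at ωB97X-D/def2-TZVP//B3LYP-D3(BJ)/def2-SVP in the gas phase, in electronic energy, between the separate, relaxed molecules of the two sides.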